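I need the bonds that have to be made and broken in `CC(=O)/[CH:7]=[N+:9](/C)[O-:5].C/[CH:3]=[CH:6]/OC(F)(F)F>>CC(=O)[C@H:7]1[N:9](C)[O:5][C@@H:3](C)[C@@H:6]1OC(F)(F)F`. C7-C6 forms. O5-C3 forms. C7-N9 drops to a single bond. C6-C3 drops to a single bond. I check the ends of the alkene. C3 carries the methyl group, and C6 carries the oxygen of the trifluoromethoxy group. C7 carries the carbonyl group. So O5 ends up on the methyl-bearing carbon, and C7 ends up on the oxygen-bearing carbon. The product ring as drawn has five atoms: C7, N9, O5, C3 and C6.

As drawn, from left to right, this step is a 1,3-dipolar cycloaddition of a nitrone to an alkene.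

Now I fix the path I am looking at. The saddle point is exo, with the carbonyl group on C7 s-trans to the reacting C7-N9 double bond, and its reacting atoms C7, N9, O5, C3 and C6 form a ring. It and the minima on both sides were optimised at B3LYP-D3(BJ)/def2-SVP. I settle the convention before I touch an energy: unless something else is named, barriers are counted from the separated molecules and given in electronic energy, in the gas phase, at B3LYP-D3(BJ)/def2-SVP.

Two questions are open. How high is the barrier at the level of the structures? How far does that number differ at other levels on these same structures?

I take the home level now. The calculation gives a 9.0 kcal/mol barrier above the separated molecules, in electronic energy at B3LYP-D3(BJ)/def2-SVP in the gas phase. The reaction side comes out as a -30.7 kcal/mol reaction energy between the separate, relaxed molecules of the two sides, in electronic energy at B3LYP-D3(BJ)/def2-SVP in the gas phase.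

I keep the structures and go through the other levels one name at a time. Each of them is a single point. My list opens with an 18.9 kcal/mol barrier above the separated molecules, in electronic energy at B3LYP/6-31G(d)//B3LYP-D3(BJ)/def2-SVP in the gas phase. For the reaction I note a -23.3 kcal/mol reaction energy between the separate, relaxed molecules of the two sides, in electronic energy at B3LYP/6-31G(d)//B3LYP-D3(BJ)/def2-SVP in the gas phase. In electronic energy in the gas phase, the change from B3LYP-D3(BJ)/def2-SVP to B3LYP/6-31G(d)//B3LYP-D3(BJ)/def2-SVP raises the barrier, counted from the separated molecules, by 9.9 kcal/mol.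

The next two levels share one name and differ in basis set. I take them in turn. The first of the pair has a 7.9 kcal/mol barrier above the separated molecules, in electronic energy at PBE0-D3(BJ)/def2-SVP//B3LYP-D3(BJ)/def2-SVP in the gas phase. Its reaction entry is a -37.5 kcal/mol reaction energy between the separate, relaxed molecules of the two sides, in electronic energy at PBE0-D3(BJ)/def2-SVP//B3LYP-D3(BJ)/def2-SVP in the gas phase. In electronic energy in the gas phase, the change from B3LYP-D3(BJ)/def2-SVP to PBE0-D3(BJ)/def2-SVP//B3LYP-D3(BJ)/def2-SVP lowers the barrier, counted from the separated molecules, by 1.1 kcal/mol.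

What does the second of the pair give? I read a 12.9 kcal/mol barrier above the separated molecules, in electronic energy at PBE0-D3(BJ)/def2-TZVP//B3LYP-D3(BJ)/def2-SVP in the gas phase. Beside it stands a -31.4 kcal/mol reaction energy between the separate, relaxed molecules of the two sides, in electronic energy at PBE0-D3(BJ)/def2-TZVP//B3LYP-D3(BJ)/def2-SVP in the gas phase. In electronic energy in the gas phase, the change from B3LYP-D3(BJ)/def2-SVP to PBE0-D3(BJ)/def2-TZVP//B3LYP-D3(BJ)/def2-SVP raises the barrier, counted from the separated molecules, by 3.9 kcal/mol.

Two names remain, each with its own basis set. I move to a 14.6 kcal/mol barrier above the separated molecules, in electronic energy at M06-2X/def2-TZVP//B3LYP-D3(BJ)/def2-SVP in the gas phase. The reaction comes with a -33.9 kcal/mol reaction energy between the separate, relaxed molecules of the two sides, in electronic energy at M06-2X/def2-TZVP//B3LYP-D3(BJ)/def2-SVP in the gas phase. In electronic energy in the gas phase, the change from B3LYP-D3(BJ)/def2-SVP to M06-2X/def2-TZVP//B3LYP-D3(BJ)/def2-SVP raises the barrier, counted from the separated molecules, by 5.6 kcal/mol.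

What is left on my list? I close the round with a 12.9 kcal/mol barrier above the separated molecules, in electronic energy at ωB97X-D/6-311+G(d,p)//B3LYP-D3(BJ)/def2-SVP in the gas phase. Its partner for the reaction is a -33.8 kcal/mol reaction energy between the separate, relaxed molecules of the two sides, in electronic energy at ωB97X-D/6-311+G(d,p)//B3LYP-D3(BJ)/def2-SVP in the gas phase. In electronic energy in the gas phase, the change from B3LYP-D3(BJ)/def2-SVP to ωB97X-D/6-311+G(d,p)//B3LYP-D3(BJ)/def2-SVP raises the barrier, counted from the separated molecules, by 3.9 kcal/mol. Endo and exo go by the alkene's methyl group here, and not by its ether group.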